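`C[C@H:1]1C[NH:5][C:8](=O)[O:6]1`

A methyl group and a hydrogen sit on C1, and a methylene group stands next to it, between C1 and N5, in the reaction `C[C@H:1]1C[NH:5][C:8](=O)[O:6]1>>C[C@H:1]1C[NH:5]1.O=[C:8]=[O:6]`. The class of this step gathers steps that start from one molecule, drawn from two public data sets and recomputed alike, in each of which, as here, a carbon-nitrogen bond forms, a carbon-nitrogen bond breaks, a carbon-oxygen bond breaks and a carbon-oxygen single bond becomes a double bond. Of a structure only the changing bonds, and which of them have an atom in common, decide on membership; 10 non-hydrogen atoms is the largest member's size. The reactant is a cyclic carbamate with a five-membered ring, which runs from C1 through the methylene carbon to N5, on to C8 and through O6 back to C1. C1 is a stereocentre. N5 is a ring nitrogen that bears one hydrogen. C8 is the carbonyl carbon, joined to N5 and O6 by single bonds and to an oxygen outside the ring by a double bond. Two bonds break, C1-O6 and N5-C8, and one bond forms, C1-N5. C8-O6 rises to a double bond. At the saddle point the reacting atoms form a ring of four atoms: C1, N5, C8 and O6. The products are two separate molecules. One is an aziridine, whose new three-membered ring closes through C1-N5, and in it C1 bears nitrogen where it bore oxygen. The other is carbon dioxide, in which C8 bears two double bonds to oxygen, one of them to O6. Electronic energies in the gas phase, barriers from the minimum at the reactant end of the path; both levels on geometries from B3LYP-D3(BJ)/def2-SVP. At B3LYP-D3(BJ)/def2-SVP this step's barrier is 72.2 kcal/mol, at ωB97M-V/def2-TZVP 75.5 kcal/mol: a move by +3.3 kcal/mol. The class's own record, 128 steps computed alike: a median move of +1.0 kcal/mol, eight of ten from -1.4 kcal/mol to +4.9 kcal/mol: this step lies inside that span. A median move of +1.0 kcal/mol is less than the scatter around it: the allowance counts for more than the median; for a next step computed alike expect the barrier at ωB97M-V/def2-TZVP within 3.9 kcal/mol of its barrier at B3LYP-D3(BJ)/def2-SVP plus the class's median: in the class itself that held for eight of ten or more of the steps. If nothing is added, this step's barrier at B3LYP-D3(BJ)/def2-SVP is 3.3 kcal/mol off the one at ωB97M-V/def2-TZVP; with the median added the sum reads 73.2 kcal/mol and misses by 2.3 kcal/mol: within the allowance. This step is itself among the 128 steps counted.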